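`Fc1c(F)c(F)c(/[CH:7]=[CH:3]\[O:8][CH2:5][CH:4]=[CH2:9])c(F)c1F`

A benzene ring carrying five fluorine atoms sits on C7, one end of a carbon-carbon double bond whose other end, C3, bears the oxygen O8. O8 is also joined to C5, the methylene end of an allyl group, whose double bond runs from C4 to the terminal carbon C9. The step is drawn as `Fc1c(F)c(F)c(/[CH:7]=[CH:3]\[O:8][CH2:5][CH:4]=[CH2:9])c(F)c1F>>Fc1c(F)c(F)c([C@@H:7]([CH2:9][CH:4]=[CH2:5])[CH:3]=[O:8])c(F)c1F`. The step drawn here, read from left to right, is a Claisen-type [3,3]-sigmatropic rearrangement of an allyl vinyl or allyl aryl ether, sulfide or amine. Read across the arrow, C7-C9 forms and O8-C5 breaks. C3-O8 rises to a double bond, C5-C4 gains double-bond character, C7-C3 drops to a single bond, and so does C4-C9. The product is an aldehyde in which C7 carries the ring, C3 and C9. At the transition state, the reacting atoms form a ring of six atoms in a boat shape.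

How high is the barrier of this step? From which point is it counted, and how does the number depend on the level of theory and the medium? Unless something else is named, an energy here is an electronic energy at ωB97M-V/def2-TZVP on geometries from B3LYP-D3(BJ)/def2-SVP in the gas phase and a barrier is counted from the reactant at its lowest located minimum. The step has a barrier of 38.3 kcal/mol above the reactant at its lowest located minimum, in electronic energy at ωB97M-V/def2-TZVP//B3LYP-D3(BJ)/def2-SVP in the gas phase. The minimum at the reactant end of the path is a second starting point, and from there the same saddle point has a barrier of 36.6 kcal/mol above the minimum at the reactant end of the path, in electronic energy at ωB97M-V/def2-TZVP//B3LYP-D3(BJ)/def2-SVP in the gas phase.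

What happens when the level changes and the geometries stay fixed? One set of structures, the saddle point and the minima on both sides as optimised at B3LYP-D3(BJ)/def2-SVP, gives a barrier in electronic energy above the reactant at its lowest located minimum in the gas phase of 31.1 kcal/mol at B3LYP-D3(BJ)/def2-SVP, 29.7 kcal/mol at B3LYP-D3(BJ)/def2-TZVP, 38.8 kcal/mol at M06-2X/6-31G(d), 35.2 kcal/mol at PBE0-D3(BJ)/def2-SVP and 38.3 kcal/mol at ωB97M-V/def2-TZVP. Taking the geometry's own level as the reference, from B3LYP-D3(BJ)/def2-SVP to B3LYP-D3(BJ)/def2-TZVP//B3LYP-D3(BJ)/def2-SVP the barrier, counted from the reactant at its lowest located minimum, falls by 1.4 kcal/mol; both barriers are in electronic energy in the gas phase. In the same comparison, from B3LYP-D3(BJ)/def2-SVP to M06-2X/6-31G(d)//B3LYP-D3(BJ)/def2-SVP the barrier, counted from the reactant at its lowest located minimum, rises by 7.7 kcal/mol; both barriers are in electronic energy in the gas phase. For the remaining hybrid functional on this basis, from B3LYP-D3(BJ)/def2-SVP to PBE0-D3(BJ)/def2-SVP//B3LYP-D3(BJ)/def2-SVP the barrier, counted from the reactant at its lowest located minimum, rises by 4.1 kcal/mol; both barriers are in electronic energy in the gas phase.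

The medium comes next, with four continuum treatments. Going from the gas phase to a conductor-like polarizable continuum model of acetonitrile at B3LYP-D3(BJ)/def2-SVP, in electronic energy, lowers the barrier, counted from the reactant at its lowest located minimum, by 1.3 kcal/mol. With the other model of that solvent, going from the gas phase to the SMD (solvation model based on density) continuum model of acetonitrile at B3LYP-D3(BJ)/def2-SVP, in electronic energy, moves the barrier, counted from the reactant at its lowest located minimum, by 0.8 kcal/mol: the two values count as about the same. With a change of solvent, going from the gas phase to a conductor-like polarizable continuum model of toluene at B3LYP-D3(BJ)/def2-SVP, in electronic energy, moves the barrier, counted from the reactant at its lowest located minimum, by 0.7 kcal/mol: the two values count as about the same. With the other model of this second solvent, going from the gas phase to the SMD (solvation model based on density) continuum model of toluene at B3LYP-D3(BJ)/def2-SVP, in electronic energy, moves the barrier, counted from the reactant at its lowest located minimum, by 0.3 kcal/mol: the two values count as about the same.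

Where does the step lead? The step has a reaction energy that comes to -16.8 kcal/mol between the minima at the two ends of the path, in electronic energy at ωB97M-V/def2-TZVP//B3LYP-D3(BJ)/def2-SVP in the gas phase. The same path shows a reaction energy that comes to -15.0 kcal/mol between the minima at the two ends of the path, in electronic energy at B3LYP-D3(BJ)/def2-SVP in the gas phase.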